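`NC(C[CH:9](O)[OH:3])[C:8]#[N:1]`

Two bonds have to be made, C8-H9 and N1-H3, and two have to be broken, C9-H9 and O3-H3. The starting molecule is `NC(C[CH:9](O)[OH:3])[C:8]#[N:1]`, and what comes out is `NC(C[C:9](O)=[O:3])/[CH:8]=[N:1]/[H]`.

What do these four changes mean for the groups involved? C9 carries two hydroxyl groups and the hydrogen H9. It hands H9 to the cyano carbon C8, while the hydroxyl oxygen O3 hands its hydrogen H3 to the cyano nitrogen N1. C9-O3 rises to a double bond, and C9 ends as the carbon of a carboxylic acid group. C8-N1, drawn triple at the start, ends as the double bond of an imine.

How are the reacting atoms arranged at the saddle point? They form a ring of six atoms: C9, H9, C8, N1, H3 and O3. Both hydrogens change partners in the same step.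

Where do the structures come from? The saddle point and the minima on both sides of it were optimised at B3LYP-D3(BJ)/def2-SVP in the gas phase; each of the two remaining levels is a single point on those structures. Throughout, energies are given in electronic energy at B3LYP-D3(BJ)/def2-SVP in the gas phase, unless something else is named, and a barrier is counted from the minimum at the reactant end of the path.

What does going to another level do to the height of this saddle point? For one of them, set against B3LYP-D3(BJ)/def2-SVP, M06-2X/def2-TZVP//B3LYP-D3(BJ)/def2-SVP raises the barrier, counted from the minimum at the reactant end of the path, by 10.6 kcal/mol, both in electronic energy in the gas phase.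

And for the other? Here, set against B3LYP-D3(BJ)/def2-SVP, ωB97M-V/def2-TZVP//B3LYP-D3(BJ)/def2-SVP raises the barrier, counted from the minimum at the reactant end of the path, by 8.3 kcal/mol, both in electronic energy in the gas phase.

How high, then, is the barrier itself at each of the three levels? In that order of levels, keeping the structures of the saddle point and of the minima on both sides as B3LYP-D3(BJ)/def2-SVP gave them, the barrier in electronic energy above the minimum at the reactant end of the path in the gas phase is 58.1 kcal/mol at B3LYP-D3(BJ)/def2-SVP, 68.6 kcal/mol at M06-2X/def2-TZVP and 66.4 kcal/mol at ωB97M-V/def2-TZVP.

What does the step give back once the imine and the acid group are in place? At the level of the geometries the calculation finds a -15.9 kcal/mol reaction energy in electronic energy between the minima at the two ends of the path at B3LYP-D3(BJ)/def2-SVP in the gas phase. The next level yields a -9.2 kcal/mol reaction energy in electronic energy between the minima at the two ends of the path at M06-2X/def2-TZVP//B3LYP-D3(BJ)/def2-SVP in the gas phase. The third comes out with a -11.9 kcal/mol reaction energy in electronic energy between the minima at the two ends of the path at ωB97M-V/def2-TZVP//B3LYP-D3(BJ)/def2-SVP in the gas phase.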